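What has to happen to the bonds in `CO[C:4]1=[N:7][C@H:5](C2OCCO2)[CH2:6]1>>CO[C:4](/[N:7]=[CH:5]/C1OCCO1)=[CH2:6]`, and how high is the barrier to it?

Begin with the bonds. C6-C5 breaks, and it is the one bond that is lost outright. C6-C4 rises to a double bond. N7-C5 rises to a double bond. C4-N7 drops to a single bond. Every pair of atoms that ends up doubly bonded is already joined in the reactant, so no connection arises between atoms that start apart.

Now read the structures. The reactant `CO[C:4]1=[N:7][C@H:5](C2OCCO2)[CH2:6]1` has a four-membered ring. Going round it, you meet C4, N7, C5 and C6, and then you are back at C4. C4 carries the methoxy group and is doubly bonded to N7. C5 carries one hydrogen and a dioxolane ring, joined through the carbon between that ring's two oxygens, and it is a stereocentre as drawn. C6 is a methylene group bonded to both C4 and C5.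

The product `[CH2:6]=[C:4](/[N:7]=[CH:5]/C1OCCO1)OC` is an open chain, and the same four atoms now stand in a row: C6, C4, N7, C5. C6 is a methylene end, doubly bonded to C4. C4 keeps its methoxy group. N7 links C4 to C5, and C5 keeps its hydrogen and its dioxolane ring. The product as drawn has no stereocentre at C5. The reactant has one double bond in its ring, and the product has two in its chain, with a single bond between them. No hydrogen changes place, and the methoxy group and the dioxolane ring come through as drawn, so this is one molecule turning into an isomer of itself.

How high is the pass between these two structures? For that we need a calculation.

No structure was relaxed in a solvent: each number there rests on single points at the gas-phase geometries and is set against the gas phase; energies are electronic, at B3LYP-D3(BJ)/def2-SVP, the barrier counted from the minimum at the reactant end of the path; 0.5 kcal/mol or less counts as about the same.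

The calculation finds a barrier of 36.9 kcal/mol in the gas phase for this ring opening.

With the conductor-like model, acetonitrile raises the barrier by 1.0 kcal/mol; toluene raises it by 0.5 kcal/mol: the second counts as about the same as in the gas phase.

With SMD, acetonitrile raises the barrier by 1.8 kcal/mol; toluene raises it by 1.2 kcal/mol.

The two continuum models part most for acetonitrile: SMD gives a barrier 0.8 kcal/mol higher than the conductor-like model.

Charges are IAO charges.

The labelled atoms are C4, the ring carbon bearing the methoxy group; N7, the ring nitrogen; C5, the ring carbon bearing the dioxolane ring; and C6, the ring methylene carbon: at them C6-C5 breaks, C6-C4 rises to a double bond, N7-C5 rises to a double bond, and C4-N7 drops to a single bond.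

At the transition state the labelled atoms bear about as much charge, signs aside, as at the reactant end of the path.

In every 100 steps computed alike whose labelled atoms bear about as much charge, signs aside, at the transition state, acetonitrile in the conductor-like model lowers the barrier in 51, raises it in 16 and leaves it about the same in 33: this step belongs to the 16 with the higher barrier; in SMD acetonitrile raises this step's barrier.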